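For the step `C(=C)Cn1ccc(N2C[C@H](C[N:9](C)CCC[CH2:3][Br:5])OC2=O)c1>>C=CCn1ccc(N2C(O[C@@H](C[N+:9]3([CH2:3]CCC3)C)C2)=O)c1.[Br-:5]`, how high does the barrier lie, and how long are the two changing bonds at the saddle point?

Let us begin with what the forecaster could see: the structures, the two bonds that change, the level and the medium. It could see no number of the calculation.

Now read the drawing with me. The step is a displacement of bromide by an amine of the same chain, which closes a ring. In the reactant, N9 carries a methyl group, the arm to the ring and a chain of four carbons, and that chain ends in C3 and Br5. N9-C3 forms and C3-Br5 breaks. The product has a five-membered ring around a positively charged nitrogen, and bromide stands apart from it.

The forecaster reasoned that neutral groups become a cation and an anion here, and that charge separation in the gas phase would carry almost the whole cost. It thought a good leaving group and a primary carbon should help. It expected the fairly nucleophilic amine and the favourable ring closure to help as well. It reasoned that the closure would freeze few rotors and pay a limited entropy penalty. It thought the neighbouring ring would weaken the nucleophile a little. From these points it expected one firm figure for the free energy barrier.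

The forecaster also pictured a late transition state, because the carbon-halogen bond must stretch a long way before the ion pair gains enough electrostatic attraction. It expected C3-Br5 to be stretched well beyond its normal length. It expected N9-C3 to be fairly short there, though clearly longer than the final bond.

Now we can turn to the calculation. The neural network potential OrbMol v2 yielded the energies and coordinates. Barriers count from the minimum on the reactant side, as gas-phase free energy (1 atm, 298 K, low modes after Grimme).

For the overall step, the calculation reports a reaction energy of 0.7 kcal/mol between the minima at either end, where the products lie together as an ion pair. So how high is the climb? The computed profile has a barrier that comes to 26.2 kcal/mol. The blind forecast of 24.0 kcal/mol for the barrier was 2.2 kcal/mol too low. The path started from a single initial conformer.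

Next come the two bonds. The bond orders are of Wiberg's kind, by GFN2-xTB. These come to an N9-C3 bond order of 0.36 at the saddle and a C3-Br5 bond order of 0.52.

What about the lengths? On the bromine side, the optimised structures have C3-Br5 measuring 1.95 Å at the start of the path and a C3-Br5 distance of 2.54 Å at the saddle point. The guess of 2.55 Å for C3-Br5 proved 0.01 Å too long.

On the nitrogen side, the structures show N9-C3 of length 1.99 Å at the saddle point, set beside N9-C3 measuring 1.51 Å at the product end of the path. The blind guess of 2.05 Å for N9-C3 at the transition state came out 0.06 Å too long. The potential approximates ωB97M-V in def2-TZVPD. The uphill reaction energy belongs to the gas phase. A polar solvent stabilises the ammonium and bromide ions, and there such a ring closure runs downhill.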